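The bonds to be made are the ones you read off `C=C/[CH:5]=[N+:2](\C)[CH2-:7].Cl[C:1]#[CH:6]>>C=C[C@@H:5]1[N:2](C)[CH2:7][CH:6]=[C:1]1Cl`: C5-C1 and C7-C6. As drawn, from left to right, this step is a 1,3-dipolar cycloaddition of an azomethine ylide to an alkyne. What stands on the left? The first molecule, `C=C/[CH:5]=[N+:2](/[CH2-:7])C`, has C5 doubly bonded to N2, which carries the formal plus charge and a methyl group, and C7 is a methylene end with the formal minus charge. C5 also bears a vinyl group and one hydrogen. The second molecule, `[CH:6]#[C:1]Cl`, is chloroacetylene: C1 bears the chlorine, C6 bears a hydrogen, and a triple bond joins the two. And on the right? You find `C=C[C@H:5]1[C:1](Cl)=[CH:6][CH2:7][N:2]1C`, a neutral five-membered ring with one nitrogen in it. Does any atom leave its partner? None does. C5-N2 drops to a single bond, and C1-C6 is a double bond in the product. C5 now has four different substituents, and the product is drawn with one configuration there. Reaction energies are differences between the separate, relaxed molecules of the two sides; electronic energies in the gas phase are used throughout; one set of geometries, optimised at B3LYP-D3(BJ)/def2-SVP, serves both levels. The reaction energy of this step is -85.2 kcal/mol at B3LYP-D3(BJ)/def2-SVP, -78.7 kcal/mol at B3LYP-D3(BJ)/def2-TZVP, a shift of +6.5 kcal/mol. Among the 482 steps counted for this class, the median shift is +7.2 kcal/mol and eight of ten fall between +5.8 kcal/mol and +8.2 kcal/mol; this step is among those counted and lies inside that span. For a further step in this class, the estimate of the reaction energy at B3LYP-D3(BJ)/def2-TZVP is the value at B3LYP-D3(BJ)/def2-SVP plus 7.2 kcal/mol; the margin is 1.4 kcal/mol, that span's farthest reach from its median; what the margin covers is the shift's spread among the counted steps, not the error of either level. On this step: -85.2 kcal/mol plus 7.2 kcal/mol gives -78.0 kcal/mol; the calculation at B3LYP-D3(BJ)/def2-TZVP has -78.7 kcal/mol, a gap of 0.7 kcal/mol, inside the margin. B3LYP-D3(BJ)/def2-TZVP puts this step's reaction energy too high: on the same geometries ωB97M-V/def2-TZVP gives -91.2 kcal/mol.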